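Start at the reactant end of the path, where the atoms are bonded as on the left of this reaction: `F[B-:3](F)([CH2:7][CH:9]=[CH2:8])[N+:2](Cc1ccoc1)=[CH2:6]>>F[B:3](F)[N:2](Cc1ccoc1)[CH2:6][CH2:8][CH:9]=[CH2:7]`. On that left side B3 carries a formal negative charge and holds two fluorine atoms, the allyl carbon C7 and the nitrogen N2. N2 carries a formal positive charge, a double bond to the methylene carbon C6, and a methylene group that links it to a furan ring. The allyl group runs from C7 through C9 to its terminal carbon C8, with the double bond between C9 and C8. On the right side, B3 has lost C7, and C6 is bonded to C8.

The step drawn here, read from left to right, is a transfer of the allyl group from boron to the imine carbon within the adduct of an allylborane with an imine, over a ring of six, giving an aminoborane.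

One bond forms and one breaks as drawn: C8-C6 forms and C7-B3 breaks. In the same step C9-C7 rises to a double bond, C8-C9 drops to a single bond, and N2-C6 drops to a single bond. The formal charges on B3 and N2 are gone on the right side, while the fluorine atoms on B3 and the furan ring stay as drawn. Walking round from B3 through N2, C6, C8 and C9 to C7 and back to B3 gives the ring of six reacting atoms. At the saddle point these six atoms lie roughly as in the boat form of cyclohexane.

The path itself comes next. What follows is electronic energy at B3LYP-D3(BJ)/def2-SVP in the gas phase, with each barrier counted from the minimum at the reactant end of the path, wherever nothing else is named. Bond orders are Wiberg bond orders in the IAO basis. What do C8-C6 and C7-B3 look like near the start of the stretch in which the bonds change? Once 2% of the stretch of the path in which the bonds change lies behind, the electronic energy at B3LYP-D3(BJ)/def2-SVP in the gas phase has come to 3.1 kcal/mol above the minimum at the reactant end of the path; C8-C6 measures 2.81 Å (bond order 0.06), C7-B3 measures 1.67 Å (0.81).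

Where along the path does the transition state lie? 46% of the stretch of the path in which the bonds change lies before the transition state. The two forming and breaking bonds have made 40% of their change in bond order at the transition state, on average: by that measure (under 40% early, over 60% late) it is central; where it lies on the way, in per cent of the stretch, is another measure.

How high is the barrier? The calculation puts the transition state at a 10.2 kcal/mol barrier above the minimum at the reactant end of the path, in electronic energy at B3LYP-D3(BJ)/def2-SVP in the gas phase. Beside it stands a 14.3 kcal/mol barrier above the minimum at the reactant end of the path, in electronic energy at ωB97M-V/def2-TZVP//B3LYP-D3(BJ)/def2-SVP in the gas phase.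

Do the two bonds change one after the other, or together? Along the path C8-C6 and C7-B3 change together. C8-C6 reaches half of its change at 50% of the stretch of the path in which the bonds change, and C7-B3 reaches half of its change at 53% of that stretch. The path has a single stage.

The atoms to look at next are again C6 and C8, then C7 and B3. Once 49% of the stretch of the path in which the bonds change lies behind, the electronic energy at B3LYP-D3(BJ)/def2-SVP in the gas phase has come to 9.9 kcal/mol above the minimum at the reactant end of the path; C8-C6 measures 2.08 Å (bond order 0.49), C7-B3 measures 1.93 Å (0.49).

The path goes on beyond the point at 49% of that stretch: the energy there is still 35.3 kcal/mol above the minimum at the product end of the path. The calculation finds a -25.4 kcal/mol reaction energy between the minima at the two ends of the path, in electronic energy at B3LYP-D3(BJ)/def2-SVP in the gas phase.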